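`CC(C)(C)[C:4](=[O:2])[N-:3][N+:1]#[C:7]c1cccnc1`

A tert-butyl group sits on C4 and a pyridine ring on C7 in the step `CC(C)(C)[C:4](=[O:2])[N-:3][N+:1]#[C:7]c1cccnc1>>CC(C)(C)[c:4]1[o:2][c:7](-c2cccnc2)[n:1][n:3]1`.

C4 also carries O2 as a carbonyl oxygen and is bonded to N3, which bears the formal negative charge. N1 bears the formal positive charge and is triple-bonded to C7.

The step drawn here, read from left to right, is a ring closure of an N-acyl nitrile imine to a 1,3,4-oxadiazole.

The product `CC(C)(C)[c:4]1[n:3][n:1][c:7](-c2cccnc2)[o:2]1` holds a five-membered ring of one oxygen, two nitrogens and two carbons. One new bond closes it: C7-O2 forms. In the same step, as drawn, C4-O2 drops to a single bond, N3-C4 rises to a double bond, and C7-N1 goes from triple to double.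

How far apart are the two atoms that have to meet when the saddle point is reached? The optimised structure has C7-O2 at 2.31 Å at the transition state, against C7-O2 at 1.36 Å at the product end of the path.

Now the bonding at that point. By bond order is meant the Wiberg bond order in the IAO basis, by charge the IAO charge, at B3LYP-D3(BJ)/def2-SVP. How far has the new bond come? C7-O2 stands at 16% of its change in bond order at the transition state, with C7-O2 with a bond order of 0.21. And the bonds of the chain that must change their order? The same structure shows N3-C4 with a bond order of 1.21, C7-N1 with a bond order of 2.19 and C4-O2 with a bond order of 1.64.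

Has charge moved on the two atoms that meet? The calculation places C7 with a charge of 0.09 e at the reactant end of the path and C7 with a charge of 0.18 e at the transition state. At the oxygen it places O2 with a charge of -0.47 e at the reactant end of the path and O2 with a charge of -0.46 e at the transition state.

Where between reactant and product does this structure lie, and does anything stand between them on the path? The saddle point is early, and the path runs in one stage.

How high is the climb, and where does the step end? What follows is free energy (harmonic, 1 atm) at B3LYP-D3(BJ)/def2-TZVP on geometries from B3LYP-D3(BJ)/def2-SVP in the gas phase, with each barrier counted from the reactant at its lowest located minimum, wherever nothing else is named. The calculation finds a barrier that comes to 6.7 kcal/mol above the reactant at its lowest located minimum, in free energy (harmonic, 1 atm) at B3LYP-D3(BJ)/def2-TZVP//B3LYP-D3(BJ)/def2-SVP in the gas phase. The path closes with a reaction energy of -28.6 kcal/mol between the reactant and the product, each at its lowest located minimum, in free energy (harmonic, 1 atm) at B3LYP-D3(BJ)/def2-TZVP//B3LYP-D3(BJ)/def2-SVP in the gas phase. For steps of this kind the more reliable ωB97M-V/def2-TZVP puts the reaction energy about 10 kcal/mol lower than B3LYP-D3(BJ)/def2-TZVP does, which would make it about -39 kcal/mol in free energy for this step.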